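On the left of `C/[C:7]([CH:1]=O)=[C:6](\N)[CH:5]=O>>C[C:7]#[C:6]N.O=[CH:5][CH:1]=O` stands one molecule, and its reacting atoms are C1, C5, C6 and C7. A double bond joins C6 and C7, and each of these two carbons carries a formyl group: C7 holds the formyl carbon C1, and C6 holds the formyl carbon C5. The remaining place on C7 is taken by a methyl group, the remaining place on C6 by an amino group. The double bond is drawn with the two formyl groups on one side and the methyl and amino groups on the other. Steps of two public data sets, computed anew, with the same pattern of forming, breaking and order-changing bonds between the same elements make up its class.

Which bonds break? Two of them: C6-C5 and C7-C1, the bonds that tie the two formyl groups to the carbons of the double bond. Each formyl carbon keeps its oxygen and its hydrogen in the drawn change.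

Which bond forms? One: C5-C1, between the two formyl carbons. In the reactant these two atoms share no bond, and the chain that links them runs through C7 and C6. At the saddle point the reacting atoms form a ring of four atoms.

What do the products hold that is new? The step turns one molecule into two. In `C[C:7]#[C:6]N`, C6 and C7 are joined by a triple bond, with the amino group as the one substituent on C6 and the methyl group as the one substituent on C7. In `O=CC=O`, the new single bond joins the two formyl carbons.

Gas phase, electronic energies, barriers from the minimum at the reactant end of the path; the geometries come from B3LYP-D3(BJ)/def2-SVP. This step's barrier reads 95.9 kcal/mol at B3LYP/def2-SVP and 96.4 kcal/mol at B3LYP-D3(BJ)/def2-SVP, a move by +0.5 kcal/mol. Eight of ten of the 64 steps of its class computed alike show a move between -0.8 kcal/mol and +0.5 kcal/mol, with a median of -0.1 kcal/mol: this step lies at the upper edge of that span. A small median move, -0.1 kcal/mol: what counts on a next step of this class computed alike is the allowance, 0.7 kcal/mol around the barrier at B3LYP/def2-SVP with the median added: it held in eight of ten or more of these steps. For this step the sum is 95.8 kcal/mol and the barrier at B3LYP-D3(BJ)/def2-SVP 96.4 kcal/mol: 0.6 kcal/mol apart, within the allowance; without the median added the miss is 0.5 kcal/mol; this step is one of the 64 steps counted.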